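What happens when `O=C(C1CC1)[C@@H]1C[C@@H:6]2[CH:1]=[N:4][C@H:9]1[N:5]=[N:2]2` loses dinitrogen: which bonds change, how high is the barrier, and how far have the breaking bonds come at the transition state?

The forecaster could see the structures, the bonds that change, the level and the medium; it could see no number of the calculation. The structures show a bridged bicycle with C6 and C9 as its bridgeheads. Three bridges span them: the azo unit of N2 and N5, the imine unit of C1 and N4, and a saturated two-carbon bridge. The carbon of that bridge bonded to C9 carries the cyclopropyl ketone. In the reaction, C6-N2 breaks and N5-C9 breaks. C6-C1 rises to a double bond, C9-N4 rises to a double bond, and N4-C1 drops to a single bond. The azo unit leaves as dinitrogen, and a six-membered ring remains.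

The forecaster reasoned that a very stable small molecule would leave, and it expected a strongly downhill step. It concluded that the transition state would be early, with both bonds stretched but still short of full separation. The forecaster reasoned that the triple bond would develop as the two bonds lengthen, and it expected this to keep the barrier low for a pericyclic fragmentation. The forecaster argued that C9 would carry partial positive or radical character better than C6, because of its bonds to N4 and to the acyl-bearing carbon. It therefore expected N5-C9 to be stretched further than C6-N2 at the transition state.

Now the calculated path. The saddle point of this step has a single imaginary frequency of 511i cm-1. Of the stretching of the two breaking bonds in the imaginary mode, C6-N2 makes up 56%, and of the stretching of the two breaking bonds in the imaginary mode, N5-C9 makes up 44%. The path runs in one stage.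

For the energies, the level is ωB97M-V/def2-TZVP//B3LYP-D3(BJ)/def2-SVP in the gas phase and the energies are given in electronic energy, unless something else is named; a barrier is counted from the reactant at its lowest located minimum. The step as a whole has a reaction energy of -31.7 kcal/mol in electronic energy between the separate, relaxed molecules of the two sides at ωB97M-V/def2-TZVP//B3LYP-D3(BJ)/def2-SVP in the gas phase. For the climb to the saddle point, the barrier in electronic energy above the reactant at its lowest located minimum in the gas phase, always with the saddle point and the minima on both sides as optimised at B3LYP-D3(BJ)/def2-SVP, comes to 7.9 kcal/mol at B3LYP-D3(BJ)/def2-SVP, 6.5 kcal/mol at B3LYP-D3(BJ)/def2-TZVP, 11.9 kcal/mol at ωB97X-D/6-311+G(d,p), 12.9 kcal/mol at ωB97X-D/def2-SVP and 11.5 kcal/mol at ωB97M-V/def2-TZVP. The blind forecast of 18.0 kcal/mol for the barrier in electronic energy above the reactant at its lowest located minimum at ωB97M-V/def2-TZVP//B3LYP-D3(BJ)/def2-SVP in the gas phase was 6.5 kcal/mol too high.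

The geometry comes next. One breaking bond goes from C6-N2 measuring 1.51 Å at the reactant end of the path to C6-N2 measuring 1.86 Å at the transition state. The forecast of 2.02 Å for C6-N2 was 0.16 Å too long. The other bond of the bridge runs from N5-C9 measuring 1.51 Å at the reactant end of the path to N5-C9 measuring 1.80 Å at the transition state. The forecast of 2.14 Å for N5-C9 was 0.34 Å too long. Side by side, N5-C9 at the transition state, 1.80 Å, is shorter than C6-N2, 1.86 Å. The blind forecast that N5-C9 would be stretched further than C6-N2 does not hold.

For the bonding, the bond orders are of Wiberg's kind, in the IAO basis and the charges are IAO charges, at B3LYP-D3(BJ)/def2-SVP. The saddle point has a bond order of 0.56 for C6-N2 at the transition state and a bond order of 0.58 for N5-C9. Around the ring it has a bond order of 1.25 for C6-C1, a bond order of 1.28 for C9-N4 and a bond order of 1.57 for N4-C1. The departing unit shows a bond order of 2.34 for N2-N5.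

How far along is the step at this point? C6-N2 stands at 41% of its change in bond order, and N5-C9 stands at 38% of its change in bond order. C6-N2 and N5-C9 are about equally far along at the transition state. On average the two breaking bonds stand at 39% of their change in bond order at the transition state. The blind forecast that the transition state would be early holds: the transition state is early.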